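How high a barrier separates the two reactants below from their products? Here is the reaction as drawn, with labels on the reacting atoms: `C1N(c2c(OC)cccc2)CCN(CCC[N:6]2C[C@H]3N(CCC3)C2)C1.[CH3:4][Br:8]>>COc1ccccc1N1CCN(CCC[N@+:6]2([CH3:4])C[C@@H]3CCCN3C2)CC1.[Br-:8]`. The drawing shows a displacement of halide from an alkyl halide by a tertiary amine.

Now read the substrate from left to right. You see a benzene ring carrying a methoxy group, a six-membered ring with two nitrogens, a chain of three carbons, and a bicycle of two fused five-membered rings. What sits on the reacting nitrogen? N6 is the bicycle nitrogen that carries the chain; it has three bonds to carbon and none to hydrogen, and its two ring neighbours are methylene groups. The bromomethane offers C4, a methyl carbon with three hydrogens, bonded to Br8. On the right of the arrow, N6 carries four carbons and a positive charge, and Br8 stands alone as bromide. What has to change, then? One bond forms, N6-C4, and one breaks, C4-Br8.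

That gives you questions to put to the saddle point. How long are these two bonds there? The optimised structure has 1.95 Å for N6-C4 and 2.48 Å for C4-Br8 at the transition state. And what angle do the three reacting atoms make? The same structure has N6-C4-Br8 at 177° at the transition state. To compare, look at the pictures on either side: the calculation returns a C4-Br8 separation of 1.94 Å at the path's start and N6-C4 at 1.50 Å at the path's product end.

Lengths alone give you only part of the story, so turn to the bonding, where GFN2-xTB supplied both the charges and the Wiberg bond orders. How much of each bond is present at the transition state? You find a bond order of 0.38 for N6-C4 at the saddle and a bond order of 0.56 for C4-Br8. Which partner gives electrons? In the calculation, the substrate has given up charge at the saddle point, and the bromomethane has taken up charge at the transition state.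

Now for the energy. OrbMol v2 (a neural network potential) supplied coordinates and energies. Numbers mean gas-phase electronic energy, measured from the isolated molecules, unless said otherwise. Return to the question we opened with: the calculation gives this step a barrier of 21.1 kcal/mol. The path was followed from one initial conformer. The potential aims to copy ωB97M-V/def2-TZVPD.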